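What has to be known first? What reacts with what: `O[C@@H]1[C@H](O)[C@](C[CH:2]=[CH2:4])(O[C@H]1n1c(=O)[nH]c(cc1)=O)CO.[O-:7][N+:9]#[C:8]c1ccc(F)cc1>>O[C@H]1[C@@H](O)[C@@H](O[C@]1(C[C@@H:2]1[O:7][N:9]=[C:8]([CH2:4]1)c1ccc(F)cc1)CO)n1c(=O)[nH]c(cc1)=O`. The forecaster thought the alkene of the allyl side chain an unactivated one. It reasoned that a methylene group would insulate that alkene from the sugar and the uracil ring. It judged that the fluorophenyl group would have little net electronic effect on the nitrile oxide. The forecaster saw the drawings, the bonds that change, the method and what was asked, but no number.

This is a cycloaddition of a nitrile oxide to a terminal alkene.

What does the drawing itself settle? C2 and C4 are the carbons of the terminal double bond of the substrate, and C4 is the end carbon. In the nitrile oxide, C8 carries the aromatic ring and N9 stands between C8 and O7. C4-C8 and C2-O7 are the bonds that form, C4-C2 becomes single, and C8-N9 goes from triple to double. The product carries a new five-membered ring holding one nitrogen and one oxygen.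

What barrier should such a pair face? The forecaster reasoned that the high energy of the nitrile oxide and a strongly exothermic reaction would keep the barrier moderate. It also argued that the hydroxyl groups and the acidic ring hydrogen could bind to the negatively polarised dipole oxygen, and that this contact would lower the apparent barrier in the gas phase.

And how far apart should the reacting atoms stand at the saddle point? The forecaster pictured an early, moderately asynchronous transition state. It expected C4-C8 to be shorter than C2-O7, since the dipole carbon should bond first to the terminal alkene carbon.

Each of these claims needs a number.

A neural network potential named OrbMol v2 yielded both energies and geometries. The potential aims to copy ωB97M-V with def2-TZVPD. Energies and geometries both include a correction from a small network taught on like steps at the potential's target DFT level. Throughout, barriers are counted from the isolated molecules, as gas-phase electronic energy.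

How high is the climb, then? The reactants face an activation barrier of 9.4 kcal/mol. The blind guess of 8.0 kcal/mol for the barrier lies 1.4 kcal/mol under the calculated value. One starting conformer lies behind the barrier.

What does the whole step release or cost? The calculation assigns it a reaction energy of -51.6 kcal/mol between the isolated, relaxed molecules of the two sides.

Next, how much bonding does the saddle point hold? Here bond orders (Wiberg) and charges come from GFN2-xTB. The transition state has C4-C8 with a bond order of 0.30 in the transition structure and C2-O7 with a bond order of 0.19. The same structure has C4-C2 with a bond order of 1.67, C8-N9 with a bond order of 2.04 and N9-O7 with a bond order of 1.38.

Has charge moved between the partners? The substrate has given up electron density at the saddle point, and the fluorophenyl nitrile oxide has taken up electron density at the saddle point.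

What lengths do the new bonds reach in the finished ring? The computed values are C4-C8 at 1.51 Å at the end of the path and C2-O7 at 1.45 Å at the product end of the path.

That leaves the distances at the saddle point, one bond at a time. The computed structure shows C4-C8 at 2.13 Å at the saddle. The guess of 2.25 Å for C4-C8 is 0.12 Å longer than the calculated value. Its partner bond shows C2-O7 measuring 2.29 Å at the transition state. The forecast of 2.42 Å for C2-O7 is 0.13 Å longer than the calculated value.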